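`COc1ccc([C:2]2=[CH:6][CH2:8][C:5](=[O:3])[C@@H:7]2C)cc1`

Take the ketone as drawn and look at what surrounds its carbonyl carbon. The ketone is a five-membered ring. The carbonyl carbon, C5, bears O3 and has two ring neighbours: C7, which carries a methyl group, and C8, a methylene. Next to C8 stands C6, double-bonded to C2, and C2 carries the methoxyphenyl group and is joined to C7. Here is the step: `COc1ccc([C:2]2=[CH:6][CH2:8][C:5](=[O:3])[C@@H:7]2C)cc1>>COc1ccc(/[C:2]([CH:6]=[CH2:8])=[CH:7]/C)cc1.[C-:5]#[O+:3]`.

The step drawn here, read from left to right, is a cheletropic loss of carbon monoxide from a cyclic ketone to a diene.

What must change? C8-C5 breaks and C7-C5 breaks, so C5 leaves with O3 as carbon monoxide. C6-C2 drops to a single bond, C8-C6 rises to a double bond, C2-C7 rises to a double bond and C5-O3 rises to a triple bond. So you have two questions. How high is the saddle point of this step? And how far does that number differ from level to level?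

The saddle point and the minima on both sides were optimised at B3LYP-D3(BJ)/def2-SVP, and every other level here is a single point on those structures. The level is B3LYP-D3(BJ)/def2-SVP in the gas phase and the energies are given in electronic energy, unless something else is named; a barrier is counted from the reactant at its lowest located minimum.

Begin with the shifts, and stay with the same basis set first. Going from B3LYP-D3(BJ)/def2-SVP to B3LYP/def2-SVP//B3LYP-D3(BJ)/def2-SVP, in electronic energy in the gas phase, moves the barrier, counted from the reactant at its lowest located minimum, by 0.7 kcal/mol, which counts as about the same. Now change functional and basis set at once. Going from B3LYP-D3(BJ)/def2-SVP to ωB97X-D/6-311+G(d,p)//B3LYP-D3(BJ)/def2-SVP, in electronic energy in the gas phase, raises the barrier, counted from the reactant at its lowest located minimum, by 4.7 kcal/mol.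

And the barriers themselves? The optimising level gives a 58.4 kcal/mol barrier in electronic energy above the reactant at its lowest located minimum at B3LYP-D3(BJ)/def2-SVP in the gas phase. The first single point comes to a 59.1 kcal/mol barrier in electronic energy above the reactant at its lowest located minimum at B3LYP/def2-SVP//B3LYP-D3(BJ)/def2-SVP in the gas phase. With another basis set, you meet a 57.4 kcal/mol barrier in electronic energy above the reactant at its lowest located minimum at B3LYP/6-31G(d)//B3LYP-D3(BJ)/def2-SVP in the gas phase. The last single point gives a 63.1 kcal/mol barrier in electronic energy above the reactant at its lowest located minimum at ωB97X-D/6-311+G(d,p)//B3LYP-D3(BJ)/def2-SVP in the gas phase.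

Now look at the far end of the path: what separates the ketone from the diene and carbon monoxide? The optimising level gives a 32.1 kcal/mol reaction energy in electronic energy between the separate, relaxed molecules of the two sides at B3LYP-D3(BJ)/def2-SVP in the gas phase. The first single point comes to a 28.3 kcal/mol reaction energy in electronic energy between the separate, relaxed molecules of the two sides at B3LYP/def2-SVP//B3LYP-D3(BJ)/def2-SVP in the gas phase. With another basis set, you meet a 27.8 kcal/mol reaction energy in electronic energy between the separate, relaxed molecules of the two sides at B3LYP/6-31G(d)//B3LYP-D3(BJ)/def2-SVP in the gas phase. The last single point gives a 30.8 kcal/mol reaction energy in electronic energy between the separate, relaxed molecules of the two sides at ωB97X-D/6-311+G(d,p)//B3LYP-D3(BJ)/def2-SVP in the gas phase.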